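`O=[C:2]([CH:1]=[N+:3]=[N-:7])[CH2:5]Cc1ccoc1`

C5-C1, C5-C2 and C1-N3: those are the bonds to keep your eye on in this reaction, `O=[C:2]([CH:1]=[N+:3]=[N-:7])[CH2:5]Cc1ccoc1>>[N:7]#[N:3].O=[C:2]=[CH:1][CH2:5]Cc1ccoc1`. What do you start from? You start from one molecule, `[N-]=[N+]=CC(=O)CCc1ccoc1`, and you end with two, `N#N` and `O=C=CCCc1ccoc1`. As drawn, from left to right, this step is a Wolff rearrangement.

Let's read the reactant atom by atom. C2 is a carbonyl carbon: it carries the oxygen and has C1 and C5 as its two carbon neighbours. C1 is the diazo carbon; it bears one hydrogen and is bonded to N3. N3 is the central nitrogen of the diazo group, drawn with a formal positive charge, and N7 is the terminal nitrogen, drawn with a formal negative charge. So the carbon that carries the diazo group stands right beside the carbonyl carbon.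

What hangs on C5? C5 is a methylene, and it carries a second methylene. That second methylene is attached to a furan, a five-membered ring with one oxygen, through a ring carbon that has no bond to the ring oxygen. None of the ring atoms bears a label, and you will find the ring drawn unchanged on the product side.

Now, what has to happen to get from left to right? C5-C1 forms, and C5-C2 breaks: C5 moves with its chain from the carbonyl carbon to the diazo carbon. C1-N3 breaks, and N3 and N7 leave as dinitrogen. C2-C1 rises to a double bond, and N3-N7 rises to a triple bond.

What do you have at the end? On the nitrogen side, a neutral molecule of two atoms. On the carbon side, a ketene: C2 is double-bonded to the oxygen and to C1. C1 has kept its hydrogen and now bears C5, which still carries the methylene and the furan. Neither product is drawn with a formal charge. So one bond forms, two break and two change their order, all in the same step.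

A bond's progress is the share made of its change in Wiberg bond order from end to end of the path; the energies, electronic, in the gas phase, at B3LYP-D3(BJ)/def2-SVP, count from the minimum at the reactant end of the path. 43.4 kcal/mol is the barrier, -21.4 kcal/mol the reaction energy. At the saddle point C5-C1 measures 2.23 Å (bond order 0.17), C5-C2 measures 1.59 Å (bond order 0.81) and C1-N3 measures 2.20 Å (bond order 0.21). There the three forming and breaking bonds have come 39% of their way on the mean; in its class, 96 steps computed alike, the median is 40% and eight of ten lie between 39% and 41%: this step lies at the lower edge of that span, within a point of its end. Up to a reaction energy of -23.2 kcal/mol, their median, these steps make up the more downhill half, with saddle points at a median of 40%; the other half at 40%: within a point of each other: in this class the two halves do not part; this step is of the less downhill half. Three classes computed alike, in the order of their median reaction energies, each with that median and with the median of how far the bonds have come at its saddle points: 357 steps of the kind a 1,3-dipolar cycloaddition of a nitrile sulfide to an alkyne: -75.0 kcal/mol, 18%; this step's own class, 96 steps: -23.2 kcal/mol, 40%; 34 steps of the kind a sulfoxide syn elimination: +1.1 kcal/mol, 50%. In this step's class the bonds have come within one point of the class's median in eight of ten or more of the steps: so much to allow for on a next step of the class. With the geometries unchanged, a better level, ωB97M-V/def2-TZVP, gives this step a barrier of 33.0 kcal/mol and a reaction energy of -31.7 kcal/mol. At ωB97M-V/def2-TZVP the median reaction energy for this step's class would be about -33 kcal/mol in place of -23.2 kcal/mol. At ωB97M-V/def2-TZVP the median reaction energy for the 1,3-dipolar cycloaddition of a nitrile sulfide to an alkyne would be about -83 kcal/mol in place of -75.0 kcal/mol. At ωB97M-V/def2-TZVP the median reaction energy for the sulfoxide syn elimination would be about +10 kcal/mol in place of +1.1 kcal/mol.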